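`[CH2:7]=[N+:8]=[N-:5].c1cc(C[C:9]#[CH:3])co1>>c1cc(C[C:9]2=[CH:3][N:5]=[N:8][CH2:7]2)co1`

`C[CH:7]=[N+:8]=[N-:5].c1cc(C[C:9]#[CH:3])co1>>C[C@@H:7]1[N:8]=[N:5][CH:3]=[C:9]1Cc1ccoc1`

Each of the two reactions drawn here, read from left to right, is a 1,3-dipolar cycloaddition of a diazo compound to an alkyne.

The hydrogen member and the methyl member share one alkyne, in which C9 and C3 are joined by a triple bond. C3 is the terminal carbon and carries a hydrogen; C9 carries a methylene group that links it to a furan ring, at a ring carbon one atom removed from the carbon next to oxygen. The furan ring takes no part in the bond changes as drawn. Each diazo partner has the chain C7, N8, N5, with a formal positive charge on N8 and a formal negative charge on N5. Two bonds form in each reaction: C7-C9 and N5-C3. None breaks. C7-N8 drops to a single bond, and C9-C3 drops to a double bond. The one group that is changed sits on C7, an atom of a new bond: in the hydrogen member the diazo partner is diazomethane, with two hydrogens on C7, and in the methyl member it is diazoethane, with a methyl group in place of one of them. Each product is a neutral five-membered ring of C7, N8, N5, C3 and C9, with N5 and N8 joined by a double bond. In the product of the methyl member, C7 is a stereocentre, drawn as one configuration.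

Electronic energy and the level B3LYP-D3(BJ)/def2-SVP apply to every barrier here; no lower barrier is named where the two lie within 1.0 kcal/mol; the geometries come from the gas phase for both media; a barrier means, for both members, the height above the separated molecules.

The hydrogen member comes to a barrier of 12.9 kcal/mol in the gas phase, the methyl member to one of 10.3 kcal/mol: the two lie 2.6 kcal/mol apart, and the methyl member has the lower barrier.

The barriers in a conductor-like polarizable continuum model of acetonitrile are 14.9 kcal/mol for the hydrogen member and 12.2 kcal/mol for the methyl member; the gap is 2.7 kcal/mol, and the lower barrier is the methyl member's.

With the change of medium the hydrogen member's barrier moves by +2.0 kcal/mol and the methyl member's by +1.9 kcal/mol; taken as the methyl member's barrier less the hydrogen member's, the gap is -2.6 kcal/mol in the gas phase and -2.7 kcal/mol in the conductor-like model of acetonitrile, a move of 0.1 kcal/mol.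

Among 326 counted pairs that 312 reactions of the class form, barriers move by 1.5 kcal/mol in the median, gaps by 0.6 kcal/mol, each taken without its sign; in eight of ten pairs the gap moves by 1.4 kcal/mol at most; 225 of the pairs have a gap that is called in the gas phase: in the conductor-like model of acetonitrile the order is kept in 203 of these, turned round in 1 and too close to call in 21; this pair is among those counted.

When a further pair of the class is taken up, the gap in the conductor-like model of acetonitrile is estimated as the gap in the gas phase, plus or minus 1.4 kcal/mol in eight cases of ten; the barriers themselves move at least twice as far: 1.5 kcal/mol in the median against 0.6 kcal/mol; these numbers leave aside how near the continuum model comes to the truth.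

Here the gap moves by 0.1 kcal/mol, which is within the allowance of 1.4 kcal/mol; the order of the two holds, with the methyl member the lower in the gas phase as in the conductor-like model of acetonitrile.

How often such an estimate holds was counted on some computed cases of the class; for further cases it may hold less often.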